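How high is the barrier of this step, and what do I allow for on a next step of its kind?

Begin with the groups at the reacting atoms, as drawn here: `FC(F)(F)[C:9]#[N+:2][O-:8].CO[C@@H](C)[CH:1]=[O:6]>>CO[C@@H](C)[C@H:1]1[O:8][N:2]=[C:9](C(F)(F)F)[O:6]1`. As drawn, from left to right, this step is a 1,3-dipolar cycloaddition of a nitrile oxide to a carbonyl group.

The nitrile oxide, `[O-:8][N+:2]#[C:9]C(F)(F)F`, brings a chain of three reacting atoms. C9 carries the trifluoromethyl group and a triple bond to N2. N2 bears a formal positive charge and is joined to O8, which bears a formal negative charge. The carbonyl partner, `CO[C@@H](C)[CH:1]=[O:6]`, is an aldehyde. Its C1 carries one hydrogen and a double bond to O6, and its remaining bond goes to a stereocentre that holds a methoxy group and a methyl group. That stereocentre stands next to the reacting carbon, and none of its own bonds changes in this step.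

Two bonds form: C9-O6 joins the carbon end of the chain to the carbonyl oxygen, and O8-C1 joins the oxygen end of the chain to the carbonyl carbon. C9-N2 drops to a double bond and O6-C1 drops to a single bond, while O8-N2 is drawn single on both sides of the arrow.

The product, `CO[C@@H](C)[C@H:1]1[O:8][N:2]=[C:9](C(F)(F)F)[O:6]1`, holds a new ring of five atoms, closed by those two new bonds. C1 now bears two ring oxygens, its hydrogen and the side chain with the methoxy group, and it is drawn as a new stereocentre. C9 bears the trifluoromethyl group, O6 and its double bond to N2, and the formal charges on N2 and O8 are gone.

Both barriers are electronic energies in the gas phase, counted from the separated molecules, on geometries from B3LYP-D3(BJ)/def2-SVP. This step's barrier is 16.7 kcal/mol at B3LYP/def2-SVP and 11.2 kcal/mol at B3LYP-D3(BJ)/def2-SVP: it moves by -5.5 kcal/mol. Its class, 42 steps computed alike, has a median of -5.4 kcal/mol for that change, with eight of ten from -6.5 kcal/mol to -4.8 kcal/mol: this step lies inside that span. For a next step of this class computed alike: add the class's median to the barrier at B3LYP/def2-SVP and allow for 1.1 kcal/mol: in eight of ten or more of these steps the sum lay that near the barrier at B3LYP-D3(BJ)/def2-SVP. For this step the sum is 11.3 kcal/mol and the barrier at B3LYP-D3(BJ)/def2-SVP 11.2 kcal/mol: 0.1 kcal/mol apart, within the allowance; taken as it is, the barrier at B3LYP/def2-SVP misses that at B3LYP-D3(BJ)/def2-SVP by 5.5 kcal/mol; this step is one of the 42 steps counted.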